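In `C[C:5]1=[C:1](C=O)[C@@H:8]2[O:3][C:9](=O)[C@@:4]1(F)[CH:11]=[CH:2]2>>O=[C:9]=[O:3].C[c:5]1[c:4](F)[cH:11][cH:2][cH:8][c:1]1C=O`, the bridgehead C4 bears a fluorine atom and its neighbour C5 a methyl group, while the bridgehead C8 bears a hydrogen atom and its neighbour C1 a formyl group.

As drawn, from left to right, this step is a retro-Diels-Alder loss of carbon dioxide from the bicyclic adduct of a 2-pyrone and an alkyne.

The bridgeheads C4 and C8 are linked by three bridges of two atoms each: the lactone bridge of C9 and O3, with C9 attached to C4 and O3 to C8; the double bond C5-C1; and the double bond C11-C2, whose carbons each carry a hydrogen atom. C9 also carries the carbonyl oxygen of the lactone. Two bonds break, C4-C9 and C8-O3, and the lactone bridge becomes carbon dioxide, in which O3-C9 rises to a double bond. The six carbons C1, C2, C4, C5, C8 and C11 make up the new benzene ring: C4-C11, C4-C5, C2-C8 and C8-C1 gain double-bond character, and C11-C2 and C5-C1, drawn double in the reactant, become bonds of that ring. In the new ring, C4 bears the fluorine atom and C8 its hydrogen atom.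

B3LYP-D3(BJ)/def2-SVP, gas phase, for energies, geometries and harmonic frequencies alike; in this class one molecule passes through the saddle point, and both barriers count from the reactant at its lowest located minimum. A barrier with zero-point energy is the electronic barrier plus the change in the energy that vibrations retain at absolute zero. The electronic barrier of this step, 14.5 kcal/mol, becomes 12.7 kcal/mol with zero-point energy: the correction amounts to -1.8 kcal/mol. Over 356 counted steps of the class: a median correction of -1.7 kcal/mol, -1.9 kcal/mol to -1.5 kcal/mol for four in five; this step's correction lies inside that range. Taking 1.7 kcal/mol off the electronic barrier of each of these steps gave the one with zero-point energy to within 0.2 kcal/mol in at least four cases in five: the margin to keep. For this step the median correction gives 12.8 kcal/mol, the computed barrier 12.7 kcal/mol: a gap of 0.1 kcal/mol, inside the margin.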